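The forecaster could see the structures, the bonds that change and the question asked, and it could see no number from the calculation. The drawing it worked from is this: `Fc1cccc([N:2]=[N+:6]=[N-:4])c1.COC(=O)[CH:9]=[CH2:3]>>COC(=O)[C@H:9]1[N:4]=[N:6][N:2](c2cccc(F)c2)[CH2:3]1`. The step drawn here, read from left to right, is a 1,3-dipolar cycloaddition of an azide to an alkene. Partner A is `[N-:4]=[N+:6]=[N:2]c1cccc(F)c1`, which bears N2, N4 and N6, and partner B is `[CH2:3]=[CH:9]C(=O)OC`, which bears C3 and C9.

Reading the drawing as a chemist would, start with partner A. N2 carries the ring with the fluorine on it, N6 stands in the middle of the azide chain and N4 is its open end. In partner B, the ester group sits on C9 and C3 is the methylene end. Two new bonds form, N2-C3 and N4-C9. C3-C9 drops to a single bond, and so does N2-N6. The product holds a five-membered ring of three nitrogens and two carbons, with the aryl ring on N2 and the ester group on C9.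

The forecaster mistook N4 for the most nucleophilic end of the azide and N2 for its electrophilic end, when in an azide the substituted nitrogen is the nucleophilic end and the terminal nitrogen the electrophilic one. It thought that the ester would make C3 the electrophilic carbon of the alkene. Its mistaken view of the azide led it to reason that the main orbital contact would pair N4 with C9 instead of N2 with C3, but it thought that the ester would make C9 hard to reach. So the forecaster expected N2-C3 to be the shorter of the two new bonds at the transition state, and it expected N4-C9 to trail. The forecaster assumed that partners like these would react only on warming, and it inferred a barrier from that. The forecaster judged that both new bonds would be long against the product and the azide only partly bent. It concluded that the transition state would be early.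

Now to the calculated structures. The path runs in one stage, and the saddle point on it has a single imaginary frequency of 367i cm-1. Start with the bond to the methylene end: the optimised saddle point has N2-C3 at 2.06 Å at the transition state. The forecast of 2.10 Å for N2-C3 proved 0.04 Å too long, which counts as a hit. At the ester-bearing carbon, the same structure has N4-C9 at 2.22 Å. The forecast of 2.32 Å for N4-C9 proved 0.10 Å too long, which counts as a hit. For scale, the finished ring has N2-C3 at 1.46 Å at the product end of the path and N4-C9 at 1.50 Å.

Lengths give one view of the saddle point, and bond orders give another. Charges are IAO charges and bond orders are Wiberg bond orders in the IAO basis, at B3LYP-D3(BJ)/def2-SVP. The two new bonds show an N2-C3 bond order of 0.37 at the transition state and an N4-C9 bond order of 0.32. Inside the partners, the same structure has a C3-C9 bond order of 1.50, an N2-N6 bond order of 1.39 and an N4-N6 bond order of 2.12. How far have the new bonds come? N2-C3 stands at 39% of its change in bond order, and N4-C9 stands at 33% of its change in bond order. The two forming bonds have made 36% of their change in bond order on average, and the calculation adds a synchronicity of 0.92 at the transition state. The blind forecast that the transition state would be early holds: the transition state is early.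

Next come the charges on the two nitrogen ends. The starting structure has a charge of -0.25 e on N2 at the reactant end of the path and a charge of -0.17 e on N4. The saddle point has a charge of -0.15 e on N2 at the transition state and a charge of -0.13 e on N4. Taking each molecule whole, the calculation shows a net charge of 0.00 e on partner A at the transition state and a net charge of 0.00 e on partner B at the transition state.

A chemist at this point wants the energies. The level is ωB97M-V/def2-TZVP//B3LYP-D3(BJ)/def2-SVP in the gas phase, the energies are given in electronic energy and a barrier is counted from the complex of the two partners, unless something else is named. The frontier orbitals of the two molecules come ahead of the climb. Partner A has the HOMO of partner A at -6.6 eV at B3LYP-D3(BJ)/def2-SVP and the LUMO of partner A at -1.3 eV at B3LYP-D3(BJ)/def2-SVP. Partner B has the HOMO of partner B at -7.6 eV at B3LYP-D3(BJ)/def2-SVP and the LUMO of partner B at -1.4 eV at B3LYP-D3(BJ)/def2-SVP. The gap from the HOMO of partner B to the LUMO of partner A at B3LYP-D3(BJ)/def2-SVP, 6.3 eV, is larger than the gap from the HOMO of partner A to the LUMO of partner B at B3LYP-D3(BJ)/def2-SVP, 5.2 eV.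

Across the whole step, from one minimum to the other, the calculation gives a -23.1 kcal/mol reaction energy in electronic energy between the minima at the two ends of the path at ωB97M-V/def2-TZVP//B3LYP-D3(BJ)/def2-SVP in the gas phase. Then there is the price of pulling the two molecules into their saddle-point shapes, set against what they gain from each other there. The 19.8 kcal/mol of electronic energy to distort partner A, the 5.9 kcal/mol of electronic energy to distort partner B and the electronic interaction energy of -15.1 kcal/mol between them add up to the barrier of 10.6 kcal/mol in electronic energy above the separated molecules at B3LYP-D3(BJ)/def2-SVP in the gas phase. The climb itself comes out as a 21.9 kcal/mol barrier in electronic energy above the complex of the two partners at ωB97M-V/def2-TZVP//B3LYP-D3(BJ)/def2-SVP in the gas phase. The blind forecast of 18.0 kcal/mol for the barrier in electronic energy above the complex of the two partners at ωB97M-V/def2-TZVP//B3LYP-D3(BJ)/def2-SVP in the gas phase proved 3.9 kcal/mol too low.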